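`N#C/[CH:4]=[CH:5]/[CH:6]=[CH2:9].CC(C)[CH:3]=[O:7]>>CC(C)[C@@H:3]1[CH2:9][CH:6]=[CH:5][C@@H:4](C#N)[O:7]1` and `[CH2:9]=[CH:6][CH:5]=[CH2:4].CC(C)[CH:3]=[O:7]>>CC(C)[C@H:3]1[CH2:9][CH:6]=[CH:5][CH2:4][O:7]1`

Each of the two reactions drawn here, read from left to right, is a hetero-Diels-Alder reaction of a diene with a heterodienophile.

Same in both: the partner is isobutyraldehyde, with C3 as its carbonyl carbon, O7 as its carbonyl oxygen, and an isopropyl group on C3. Also shared is the four-carbon chain C9, C6, C5, C4 of the diene, drawn with double bonds at C9-C6 and C5-C4 and a single bond at C6-C5. Two bonds form in each reaction: C9-C3 and C4-O7. As drawn, no bond breaks outright. C3-O7, C9-C6 and C5-C4 each drop to a single bond, and C6-C5 rises to a double bond. The hydrogen member's diene is plain butadiene, so C4 is a methylene end, just like C9. The cyano member's diene has a cyano group on C4 in place of one of those hydrogens, trans to C6 across C5-C4. That is the one change, and it stands directly on an atom that gains a bond. Each product is a six-membered ring made of O7, C3, C9, C6, C5 and C4. In both products the isopropyl group on C3 is next to the ring oxygen. On the other side of that oxygen, the cyano member's product has the cyano group on C4, and the hydrogen member's product has a ring methylene.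

No structure is optimised anew in the solvent model: the geometries are the gas-phase ones; the zero of both barriers is the separated molecules; every barrier below is an electronic energy at B3LYP-D3(BJ)/def2-SVP; at 1.0 kcal/mol or less a gap counts as too close to call.

In the gas phase the barrier is 25.2 kcal/mol for the cyano member and 22.8 kcal/mol for the hydrogen member; the hydrogen member's is the lower by 2.4 kcal/mol.

The cyano member's barrier stands at 27.0 kcal/mol and the hydrogen member's at 24.1 kcal/mol in a conductor-like polarizable continuum model of acetonitrile; the gap is 2.9 kcal/mol, and the lower barrier is the hydrogen member's.

The barriers move by +1.8 kcal/mol for the cyano member and by +1.3 kcal/mol for the hydrogen member between the gas phase and the conductor-like model of acetonitrile; taken as the hydrogen member's barrier less the cyano member's, the gap is -2.4 kcal/mol in the gas phase and -2.9 kcal/mol in the conductor-like model of acetonitrile, a move of 0.5 kcal/mol.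

Across 501 counted pairs of 513 reactions in this class, the median size of a barrier's move is 0.9 kcal/mol, that of a gap's move 0.6 kcal/mol; 1.3 kcal/mol or less is the move of eight gaps in ten; counted over the 350 pairs whose gap is called in the gas phase: the same order in the conductor-like model of acetonitrile in 322, the other order in none, too close to call in 28; this pair is one of those counted.

Where a further pair of the class comes in, the gap in the gas phase stands for the gap in the conductor-like model of acetonitrile, give or take 1.3 kcal/mol in eight cases of ten; a single barrier moves further, though by less than twice as much: 0.9 kcal/mol in the median against 0.6 kcal/mol; none of these numbers says how accurate the continuum model is.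

For this pair the gap's move is 0.5 kcal/mol: within the 1.3 kcal/mol that covers eight cases of ten; the hydrogen member has the lower barrier in the gas phase and in the conductor-like model of acetonitrile alike: the order holds.

How often such an estimate holds was counted on some computed cases of the class; for further cases it may hold less often.

The members are compared by their exo transition states, and the endo ones are left out.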